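`C[C:5](=[CH2:6])/[CH:2]=[CH:8]/Cl.O=C[CH:3]=[CH2:4]`

What changes in this ring closure when a formyl group is replaced by a trifluoroacetyl group?

Start with what stays the same. Both reactions use the same diene, `C[C:5](=[CH2:6])/[CH:2]=[CH:8]/Cl`, with its methyl group on C5 and its chlorine on C8. In both, C6-C4 and C8-C3 form and a ring of six carbons closes. C5-C2 rises to a double bond, while C6-C5, C2-C8 and C4-C3 each drop to a single bond.

The difference lies in the other partner: `O=C[CH:3]=[CH2:4]` in the formyl member and `O=C(C(F)(F)F)[CH:3]=[CH2:4]` in the trifluoroacetyl member. Each has a carbonyl carbon attached directly to C3. In the formyl group that carbon carries a hydrogen, and in the trifluoroacetyl group it carries a trifluoromethyl group. C3 gains a bond in the reaction, so the change stands right next to the reacting atoms, on one of the atoms that gains a bond.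

Two questions are open. How high is each barrier? And how far has each new bond come at each transition state?

Energies are given in electronic energy at ωB97M-V/def2-TZVP//B3LYP-D3(BJ)/def2-SVP in the gas phase, unless something else is named, and a barrier is counted from the separated molecules. The members are compared by their exo transition states, and the endo ones are left out. In the calculation, going from the formyl member to the trifluoroacetyl member lowers the barrier in electronic energy above the separated molecules at ωB97M-V/def2-TZVP//B3LYP-D3(BJ)/def2-SVP in the gas phase by 3.1 kcal/mol, from 17.4 kcal/mol to 14.3 kcal/mol.

Now look at the two transition states. Bond orders are Wiberg bond orders in the IAO basis, at B3LYP-D3(BJ)/def2-SVP. Take C8-C3, the new bond at the atom that carries the group: C8-C3 has covered 20% of the way to its product bond order at the transition state of the formyl member, and C8-C3 has covered 15% of the way to its product bond order at the transition state of the trifluoroacetyl member.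

The other new bond is C6-C4, at the far end of the partner. At the transition state of the formyl member, C6-C4 is further along than C8-C3, and at the transition state of the trifluoroacetyl member, C8-C3 is less advanced than C6-C4. Set side by side, the two members are about the same in the mean share of their change in bond order that the two forming bonds have made and the share of its change in bond order that C6-C4 has made, all at the transition state.

How evenly do the two new bonds grow? In the computed structures, the synchronicity at the transition state of the formyl member, 0.60, is larger than that at the transition state of the trifluoroacetyl member, 0.47. And where on the path does each saddle point stand? Here the transition state is early in both members.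

Where does the step end? The calculation finds that the reaction energy in electronic energy between the separate, relaxed molecules of the two sides at ωB97M-V/def2-TZVP//B3LYP-D3(BJ)/def2-SVP in the gas phase for the formyl member, -46.9 kcal/mol, and that for the trifluoroacetyl member, -47.4 kcal/mol, are about the same.

Finally, the calculation has a second pair of barriers for these two members, and the barrier in electronic energy above the separated molecules at B3LYP-D3(BJ)/def2-SVP in the gas phase for the trifluoroacetyl member, 5.4 kcal/mol, is lower than that for the formyl member, 9.4 kcal/mol.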